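The nitrone `C/[N+:7]([O-:4])=[CH:6]/c1ccccc1F` bears a methyl group on N7 and, on C6, a phenyl ring that carries fluorine beside its point of attachment, with O4 at its other end. The alkene `C/[CH:9]=[CH:3]\C=O` bears a methyl group on C9 and a formyl group on C3. Each alkene carbon can meet either end of the nitrone, and a ring of five atoms closes in every case. In `C/[N+:7]([O-:4])=[CH:6]/c1ccccc1F.C/[CH:9]=[CH:3]\C=O>>C[N:7]1[O:4][C@@H:3](C=O)[C@@H:9](C)[C@@H:6]1c1ccccc1F` the bonds C6-C9 and O4-C3 form; these are the paths named formyl-bearing carbon at oxygen. In `C/[N+:7]([O-:4])=[CH:6]/c1ccccc1F.C/[CH:9]=[CH:3]\C=O>>C[N:7]1[O:4][C@@H:9](C)[C@@H:3](C=O)[C@@H:6]1c1ccccc1F` the bonds C6-C3 and O4-C9 form; these are the paths named formyl-bearing carbon at carbon. Each of the two regiochemistries comes as an endo and an exo path, giving `C[C@@H:9]1[C@H:3](C=O)[O:4][N:7](C)[C@H:6]1c1ccccc1F` and `C[C@@H:9]1[C@H:3](C=O)[O:4][N:7](C)[C@@H:6]1c1ccccc1F` at oxygen, `C[C@@H:9]1[O:4][N:7](C)[C@@H:6](c2ccccc2F)[C@@H:3]1C=O` and `C[C@@H:9]1[O:4][N:7](C)[C@H:6](c2ccccc2F)[C@@H:3]1C=O` at carbon. The two products of a pair differ in configuration at C6. On every path C6-N7 and C9-C3 each drop to a single bond.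

From the structures the forecaster mistakenly expected the nitrone to carry its largest occupied coefficient on C6, though in a nitrone it lies on the oxygen, and expected the alkene to carry its largest empty coefficient on C9. From that premise the forecaster reasoned that joining C6 to C9 and O4 to C3 would give the best overlap. The forecaster argued that the penalty for bringing the aryl-bearing C6 next to the methyl-bearing C9 would be smaller than the supposed electronic gain. The forecaster expected that both paths with the formyl-bearing carbon at oxygen would lie below both paths with it at carbon. The forecaster thought that contact between the carbonyl group and the dipole would stabilise the endo arrangement. The forecaster judged that the exo arrangement would lose that contact and, mistakenly, that it would turn the methyl group toward the methyl group on N7; in this Z alkene the methyl and formyl groups lie on the same side, so exo turns both away from the nitrogen. The forecaster expected that endo would lie below exo within each pair. The forecaster expected that the endo path at oxygen would have the lowest barrier of all and that the exo path at carbon would have the highest.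

Unless something else is named, an energy here is an electronic energy at ωB97M-V/def2-TZVP on geometries from B3LYP-D3(BJ)/def2-SVP in the gas phase and a barrier is counted from the separated molecules. The blind forecast that the barriers would rise in the order the endo formyl-bearing carbon at oxygen path, the exo formyl-bearing carbon at oxygen path, the endo formyl-bearing carbon at carbon path and the exo formyl-bearing carbon at carbon path does not hold: in rising order of the barrier in electronic energy above the separated molecules at ωB97M-V/def2-TZVP//B3LYP-D3(BJ)/def2-SVP in the gas phase: the exo formyl-bearing carbon at carbon path, 8.5 kcal/mol, and the endo formyl-bearing carbon at carbon path, 8.7 kcal/mol, about the same; the endo formyl-bearing carbon at oxygen path, 13.1 kcal/mol; the exo formyl-bearing carbon at oxygen path, 14.9 kcal/mol.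

The four saddle points come next. The charges are IAO charges and the bond orders are of Wiberg's kind, in the IAO basis, at B3LYP-D3(BJ)/def2-SVP. The transition state is central in all four paths. For the oxygen pair, on average the two forming bonds stand at 43% of their change in bond order at the transition state of the endo formyl-bearing carbon at oxygen path, and on average the two forming bonds stand at 44% of their change in bond order at the transition state of the exo formyl-bearing carbon at oxygen path. For the carbon pair, on average the two forming bonds stand at 45% of their change in bond order at the transition state of the endo formyl-bearing carbon at carbon path, and on average the two forming bonds stand at 43% of their change in bond order at the transition state of the exo formyl-bearing carbon at carbon path. Within the oxygen pair, at the transition state of the endo formyl-bearing carbon at oxygen path, C6-C9 is further along than O4-C3, and C6-C9 is further along than O4-C3 at the transition state of the exo formyl-bearing carbon at oxygen path. On the carbon side, at the transition state of the endo formyl-bearing carbon at carbon path, O4-C9 is further along than C6-C3. The oxygen pair shows a synchronicity of 0.74 at the transition state of the endo formyl-bearing carbon at oxygen path and a synchronicity of 0.80 at the transition state of the exo formyl-bearing carbon at oxygen path. The carbon pair shows a synchronicity of 0.73 at the transition state of the endo formyl-bearing carbon at carbon path and a synchronicity of 0.76 at the transition state of the exo formyl-bearing carbon at carbon path.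

The alkene carbons carry charge as well. The endo path at oxygen has a charge of -0.15 e on C3 at the transition state of the endo formyl-bearing carbon at oxygen path and a charge of -0.11 e on C9. The exo path at oxygen has a charge of -0.15 e on C3 at the transition state of the exo formyl-bearing carbon at oxygen path and a charge of -0.12 e on C9. The endo path at carbon has a charge of -0.27 e on C3 at the transition state of the endo formyl-bearing carbon at carbon path and a charge of 0.02 e on C9. The exo path at carbon has a charge of -0.27 e on C3 at the transition state of the exo formyl-bearing carbon at carbon path and a charge of 0.02 e on C9.

Back at the barriers, the barrier in electronic energy above the separated molecules at ωB97M-V/def2-TZVP//B3LYP-D3(BJ)/def2-SVP in the gas phase of the exo formyl-bearing carbon at carbon path and that of the endo formyl-bearing carbon at carbon path lie 0.2 kcal/mol apart, which counts as about the same. The exo formyl-bearing carbon at carbon path and the endo formyl-bearing carbon at carbon path lie too close to name a winner. Across the two regiochemistries, the barrier in electronic energy above the separated molecules at ωB97M-V/def2-TZVP//B3LYP-D3(BJ)/def2-SVP in the gas phase of the exo formyl-bearing carbon at carbon path lies 4.6 kcal/mol below that of the endo formyl-bearing carbon at oxygen path. For the two exo paths, the barrier in electronic energy above the separated molecules at ωB97M-V/def2-TZVP//B3LYP-D3(BJ)/def2-SVP in the gas phase of the exo formyl-bearing carbon at carbon path lies 6.4 kcal/mol below that of the exo formyl-bearing carbon at oxygen path. The series spans a range of 6.4 kcal/mol between the lowest and the highest value of the barrier in electronic energy above the separated molecules at ωB97M-V/def2-TZVP//B3LYP-D3(BJ)/def2-SVP in the gas phase in the series. Turning to the products, in rising order of the reaction energy in electronic energy between the separate, relaxed molecules of the two sides at ωB97M-V/def2-TZVP//B3LYP-D3(BJ)/def2-SVP in the gas phase: the endo formyl-bearing carbon at carbon path, -31.2 kcal/mol; the exo formyl-bearing carbon at oxygen path, -29.7 kcal/mol, and the endo formyl-bearing carbon at oxygen path, -29.3 kcal/mol, and the exo formyl-bearing carbon at carbon path, -29.0 kcal/mol, about the same.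

A second set of barriers belongs with the geometries themselves. It begins with a barrier on the endo formyl-bearing carbon at oxygen path of 8.6 kcal/mol in electronic energy above the separated molecules at B3LYP-D3(BJ)/def2-SVP in the gas phase. Beside it stands a barrier on the exo formyl-bearing carbon at oxygen path of 9.8 kcal/mol in electronic energy above the separated molecules at B3LYP-D3(BJ)/def2-SVP in the gas phase. Next comes a barrier on the endo formyl-bearing carbon at carbon path of 5.4 kcal/mol in electronic energy above the separated molecules at B3LYP-D3(BJ)/def2-SVP in the gas phase. The fourth member has a barrier on the exo formyl-bearing carbon at carbon path of 5.1 kcal/mol in electronic energy above the separated molecules at B3LYP-D3(BJ)/def2-SVP in the gas phase.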